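Question: for the step `CC/[CH:2]=[CH:1]/[CH:8]=[CH2:9].Clc1ccccc1[CH:3]=[O:7]>>CC[C@H:2]1[CH:1]=[CH:8][CH2:9][O:7][C@H:3]1c1ccccc1Cl`, how high is the barrier at each of three levels of theory, and how far do those values differ?

Answer: two bonds have to be made, C2-C3 and C9-O7. As drawn, no bond breaks outright; the changes elsewhere are changes of order. C3-O7 drops to a single bond, C2-C1 drops to a single bond, C8-C9 drops to a single bond, and C1-C8 rises to a double bond. C2 bears the ethyl group and C9 is the methylene end of the diene. C3 is the aldehyde carbon, bonded to the chlorophenyl ring, and O7 is its oxygen. The product has a six-membered ring running through C2, C1, C8, C9, O7 and C3, with the ethyl group on C2 and the chlorophenyl ring on C3. As drawn, from left to right, this step is a hetero-Diels-Alder reaction of a diene with a heterodienophile.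

The saddle point of this step and the minima on both sides were optimised at B3LYP-D3(BJ)/def2-SVP in gas phase. At the saddle point the reacting atoms form a ring of six atoms, and the transition state is endo. Each of the other two levels, M06-2X/6-31G(d) and then M06-2X/6-311+G(d,p), is a single point on those geometries. Three questions remain. What does going to each single-point level do to the barrier? How high is the barrier at each level? What is the reaction energy at each level?

Unless something else is named, an energy here is an electronic energy at B3LYP-D3(BJ)/def2-SVP in the gas phase and a barrier is counted from the separated molecules. The shifts come first, one basis set after another. From B3LYP-D3(BJ)/def2-SVP to M06-2X/6-31G(d)//B3LYP-D3(BJ)/def2-SVP the barrier, counted from the separated molecules, rises by 2.3 kcal/mol; both barriers are in electronic energy in the gas phase. Next, from B3LYP-D3(BJ)/def2-SVP to M06-2X/6-311+G(d,p)//B3LYP-D3(BJ)/def2-SVP the barrier, counted from the separated molecules, rises by 3.8 kcal/mol; both barriers are in electronic energy in the gas phase.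

Now the barriers themselves, in the same order. The calculation gives a barrier that comes to 19.0 kcal/mol in electronic energy above the separated molecules at B3LYP-D3(BJ)/def2-SVP in the gas phase. The first single-point level yields a barrier that comes to 21.3 kcal/mol in electronic energy above the separated molecules at M06-2X/6-31G(d)//B3LYP-D3(BJ)/def2-SVP in the gas phase. The second single-point level yields a barrier that comes to 22.8 kcal/mol in electronic energy above the separated molecules at M06-2X/6-311+G(d,p)//B3LYP-D3(BJ)/def2-SVP in the gas phase.

The last question concerns the two ends of the path, with the levels again in the same order. For the step as a whole, the computed result is a reaction energy of -23.0 kcal/mol in electronic energy between the separate, relaxed molecules of the two sides at B3LYP-D3(BJ)/def2-SVP in the gas phase. The first single-point level yields a reaction energy of -29.8 kcal/mol in electronic energy between the separate, relaxed molecules of the two sides at M06-2X/6-31G(d)//B3LYP-D3(BJ)/def2-SVP in the gas phase. The second single-point level yields a reaction energy of -26.3 kcal/mol in electronic energy between the separate, relaxed molecules of the two sides at M06-2X/6-311+G(d,p)//B3LYP-D3(BJ)/def2-SVP in the gas phase.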